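`C=C/C=C/[c:7]1o[cH:9][cH:8][cH:1]1.COC(=O)C[CH:2]=[O:5]`

The ring in which the bonds change has six atoms, C7, C1, C8, C9, C2 and O5, in the reaction `C=C/C=C/[c:7]1o[cH:9][cH:8][cH:1]1.COC(=O)C[CH:2]=[O:5]>>C=C/C=C/[C@:7]12O[C@H:9]([CH:8]=[CH:1]1)[C@H:2](CC(=O)OC)[O:5]2`. The step drawn here, read from left to right, is a hetero-Diels-Alder reaction of a diene with a heterodienophile. In the furan ring of the left-hand molecule, C7 and C9 are the two carbons attached to the ring oxygen; C7 also carries the open dienyl chain, and C9 carries a hydrogen. The second molecule brings the aldehyde carbon C2 and its oxygen O5, with a methylene link from C2 to the ester group. Two bonds form, C9-C2 and C7-O5. C2-O5 drops to a single bond, C9-C8 and C1-C7 each drop to a single bond, and C8-C1 rises to a double bond. The ring oxygen stays in place as a bridge between C7 and C9. The transition state of this step is endo.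

How high is its saddle point, from which starting point is that height counted, and how does the number move with the method and with the medium? Here the level is ωB97M-V/def2-TZVP//B3LYP-D3(BJ)/def2-SVP in the gas phase, energies are told in electronic energy and a barrier is measured from the separated molecules, save where something else is named. The saddle point stands at a barrier that comes to 21.7 kcal/mol above the separated molecules, in electronic energy at ωB97M-V/def2-TZVP//B3LYP-D3(BJ)/def2-SVP in the gas phase. Two separated molecules are one zero; the minimum at the reactant end of the path, the complex of the two partners, is another. Taken from there, the same saddle point has a barrier that comes to 26.4 kcal/mol above the complex of the two partners, in electronic energy at ωB97M-V/def2-TZVP//B3LYP-D3(BJ)/def2-SVP in the gas phase. The distance between the two zeros has a figure of its own. Counted from the complex of the two partners the barrier in electronic energy at B3LYP-D3(BJ)/def2-SVP in the gas phase is 6.9 kcal/mol higher than counted from the separated molecules. One caution: in a basis of this size each partner borrows the other's basis functions once the two are close, which lowers the complex and the transition state by a few kcal/mol against the separated molecules (basis-set superposition).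

How does the number move when the structures stay fixed and the method of the energy changes? Level after level on the same structures (the saddle point and the minima on both sides, from B3LYP-D3(BJ)/def2-SVP), the barrier in electronic energy above the separated molecules in the gas phase reads 21.4 kcal/mol at B3LYP-D3(BJ)/def2-SVP, 19.6 kcal/mol at B3LYP-D3(BJ)/6-31G(d), 23.2 kcal/mol at ωB97X-D/6-311+G(d,p) and 21.7 kcal/mol at ωB97M-V/def2-TZVP. Two of these values can be set directly against the method that supplied the geometries. With B3LYP-D3(BJ)/def2-SVP as the reference, B3LYP-D3(BJ)/6-31G(d)//B3LYP-D3(BJ)/def2-SVP gives a barrier, counted from the separated molecules, that is 1.8 kcal/mol lower, in electronic energy in the gas phase. With B3LYP-D3(BJ)/def2-SVP as the reference, ωB97X-D/6-311+G(d,p)//B3LYP-D3(BJ)/def2-SVP gives a barrier, counted from the separated molecules, that is 1.8 kcal/mol higher, in electronic energy in the gas phase.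

Continuum solvent comes last. Going from the gas phase to a conductor-like polarizable continuum model of toluene at B3LYP-D3(BJ)/def2-SVP, in electronic energy, moves the barrier, counted from the separated molecules, by 0.3 kcal/mol: the two values count as about the same, and going from the gas phase to the SMD (solvation model based on density) continuum model of toluene at B3LYP-D3(BJ)/def2-SVP, in electronic energy, moves the barrier, counted from the separated molecules, by 0.8 kcal/mol: the two values count as about the same. Going from the gas phase to a conductor-like polarizable continuum model of acetonitrile at B3LYP-D3(BJ)/def2-SVP, in electronic energy, moves the barrier, counted from the separated molecules, by 0.5 kcal/mol: the two values count as about the same, and going from the gas phase to the SMD (solvation model based on density) continuum model of acetonitrile at B3LYP-D3(BJ)/def2-SVP, in electronic energy, moves the barrier, counted from the separated molecules, by 0.9 kcal/mol: the two values count as about the same.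

Where does the step lead, once both new bonds stand in the bicyclic product `C=C/C=C/[C@@]12C=C[C@@H](O1)[C@H](CC(=O)OC)O2`? The path shows a 16.8 kcal/mol reaction energy between the minima at the two ends of the path, in electronic energy at B3LYP-D3(BJ)/def2-SVP in the gas phase. The step has a 7.6 kcal/mol reaction energy between the minima at the two ends of the path, in electronic energy at ωB97M-V/def2-TZVP//B3LYP-D3(BJ)/def2-SVP in the gas phase.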